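What has to be made and what has to be undone to get from one side to the other of `F/[CH:1]=[CH:9]/[CH:5]=[CH2:8].C1CC1[CH:6]=[O:4]>>F[C@@H:1]1[CH:9]=[CH:5][CH2:8][C@H:6](C2CC2)[O:4]1`?

The step drawn here, read from left to right, is a hetero-Diels-Alder reaction of a diene with a heterodienophile.

C8-C6 and C1-O4 are the two new bonds: C8-C6 joins the methylene end of the diene to the aldehyde carbon, and C1-O4 joins the fluorine-bearing end of the diene to the carbonyl oxygen. What goes is the second bond of three double bonds: C9-C1 drops to a single bond, C8-C5 drops to a single bond, and C6-O4 drops to a single bond. Between the two old double bonds of the diene, C5-C9 rises to a double bond.

Now the molecules themselves. On the left stand two of them. The diene `[CH2:8]=[CH:5]/[CH:9]=[CH:1]/F` is an open chain of four carbons, running C1, C9, C5, C8, with one fluorine on C1. The aldehyde `[O:4]=[CH:6]C1CC1` has its carbonyl carbon C6 attached to a cyclopropyl group, and one hydrogen on that same carbon. On the right stands a single molecule, `F[C@@H:1]1[CH:9]=[CH:5][CH2:8][C@H:6](C2CC2)[O:4]1`, built on a six-membered ring with one oxygen in it. In that ring O4 lies between C1 and C6, and each of these two carbons is drawn as a stereocentre with its configuration given.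

Both reaction energies are differences between the separate, relaxed molecules of the two sides, product side less reactant side; the geometries, the harmonic frequencies and the energies all come from one level, B3LYP-D3(BJ)/def2-SVP in the gas phase; the class is one in which two molecules become one; free energies are for ideal gases at 298.15 K, each species at 1 atm. This step has an electronic reaction energy of -30.2 kcal/mol; in free energy it stands at -11.1 kcal/mol: a correction of +19.1 kcal/mol. +15.2 kcal/mol is the entropy term by itself: two freely moving molecules have become one, which trades translation and rotation for vibration; zero-point energy and thermal enthalpy make up the other +3.9 kcal/mol of the correction. Whatever the class, over 22,021 computed steps in which two molecules become one, the largest with 28 non-hydrogen atoms, the median of the corrections is +18.1 kcal/mol and four in five fall between +16.1 kcal/mol and +19.7 kcal/mol; for a step whose class is not counted, that gives: electronic reaction energy plus 18.1 kcal/mol, margin 2.0 kcal/mol. The margin is too narrow for some kinds of joining, though, whose correction is only about 15 kcal/mol. The 648 steps counted for this class have their median correction at +18.7 kcal/mol, and four in five of the corrections lie between +17.1 kcal/mol and +19.4 kcal/mol; this step's own correction lies inside that range. On a further step of the class the estimate of the reaction energy in free energy is its electronic reaction energy plus 18.7 kcal/mol, give or take 1.6 kcal/mol, that range's farthest reach from its median; both margins are on the correction between the two kinds of energy, neither on the level's own error. The coarser rule, worked on this step, gives -12.1 kcal/mol where the calculation has -11.1 kcal/mol: 1.0 kcal/mol apart, inside the coarser rule's margin of 2.0 kcal/mol. The class's rule on this step: -30.2 kcal/mol plus 18.7 kcal/mol gives -11.5 kcal/mol, 0.4 kcal/mol from the computed -11.1 kcal/mol, inside the class's margin of 1.6 kcal/mol; of the two the class's rule lands nearer.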